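In the ethyl member the reaction as drawn is `CC/[CH:5]=[N+:2](/C)[CH2-:9].CO[C:6]#[CH:4]>>CC[C@@H:5]1[N:2](C)[CH2:9][C:6](OC)=[CH:4]1`. In `CC/[CH:5]=[N+:2](/C)[CH2-:9]` the carbon C5 carries an ethyl group and one hydrogen and is doubly bonded to N2. That nitrogen bears a positive formal charge and a methyl group, and its third neighbour, C9, is a bare methylene end with a negative formal charge. The alkyne `CO[C:6]#[CH:4]` has a terminal C4, and C6 carries a methoxy group. In the hydrogen member `C[N+:2](=[CH2:5])[CH2-:9]` meets the same alkyne: a hydrogen stands on C5 in place of the ethyl group, and the product is `CO[C:6]1=[CH:4][CH2:5][N:2](C)[CH2:9]1`. The changed group sits directly on an atom that gains a bond. C5-C4 forms and C9-C6 forms in the same step, closing a ring of five atoms, drawn for the ethyl member as `CC[C@H:5]1[CH:4]=[C:6](OC)[CH2:9][N:2]1C`. As drawn, C5-N2 drops to a single bond and C4-C6 drops from a triple to a double bond.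

The forecaster reasoned that the ethyl group on C5 would act as a weak donor and would help only marginally against the alkyne with its methoxy group. It argued that the ethyl group would stabilize the starting molecule and would make the barrier look taller. The forecaster expected the ethyl group to lie over the alkyne and its methoxy group as C5 pyramidalizes, at some cost in energy. The forecaster expected the hydrogen member to have the lower barrier, and it guessed a size for the gap.

Here the level is ωB97M-V/def2-TZVP//B3LYP-D3(BJ)/def2-SVP in the gas phase, energies are told in electronic energy and a barrier is measured from the separated molecules, save where something else is named. For the order of the two barriers, the blind forecast that the hydrogen member would have the lower barrier holds: the barrier in electronic energy above the separated molecules at ωB97M-V/def2-TZVP//B3LYP-D3(BJ)/def2-SVP in the gas phase for the ethyl member, 1.1 kcal/mol, is higher than that for the hydrogen member, -0.7 kcal/mol. The blind forecast of 1.5 kcal/mol for the gap by which the hydrogen member would lie below the other, both barriers taken in electronic energy above the separated molecules at ωB97M-V/def2-TZVP//B3LYP-D3(BJ)/def2-SVP in the gas phase, came out 0.3 kcal/mol too small, which counts as a hit. In the calculation, the barrier in electronic energy above the separated molecules at ωB97M-V/def2-TZVP//B3LYP-D3(BJ)/def2-SVP in the gas phase of the ethyl member lies 1.8 kcal/mol above that of the hydrogen member.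

The bond at the changed atom is C5-C4, and the transition state of each member is the place to look at it. The bond orders are of Wiberg's kind, in the IAO basis, at B3LYP-D3(BJ)/def2-SVP. The two members are about the same in the C5-C4 distance, the mean share of their change in bond order that the two forming bonds have made and the synchronicity, all at the transition state. At the other forming bond, C9-C6, which closes on the bare methylene end, C9-C6 at the transition state of the hydrogen member, 2.49 Å, is longer than that bond at the transition state of the ethyl member, 2.45 Å. Within the hydrogen member, C5-C4 at the transition state of the hydrogen member, 2.78 Å, is longer than C9-C6, 2.49 Å, and C9-C6 and C5-C4 are about equally far along at the transition state of the hydrogen member. Within the ethyl member, C5-C4 at the transition state of the ethyl member, 2.76 Å, is longer than C9-C6, 2.45 Å, and C9-C6 and C5-C4 are about equally far along at the transition state of the ethyl member. On the place of the saddle point along the path, the transition state is early in both members.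

Where the step ends, the reaction energy in electronic energy between the separate, relaxed molecules of the two sides at ωB97M-V/def2-TZVP//B3LYP-D3(BJ)/def2-SVP in the gas phase for the ethyl member, -96.5 kcal/mol, is higher than that for the hydrogen member, -97.9 kcal/mol. For a final comparison, the barrier in electronic energy above the separated molecules at B3LYP-D3(BJ)/def2-SVP in the gas phase for the hydrogen member, -2.5 kcal/mol, is lower than that for the ethyl member, -1.2 kcal/mol.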